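The starting material `C[C@H:6]1[CH:3]=[CH:9][CH2:7][N:5]=[N:4]1` is a six-membered ring. Two neighbouring ring atoms are the nitrogens N4 and N5, joined by a double bond. N4 is bonded to C6, which carries a methyl group and one hydrogen. N5 is bonded to C7, a plain methylene carbon. Between C6 and C7 sit the two alkene carbons C3 and C9. The products are the diene `[CH2:7]=[CH:9]/[CH:3]=[CH:6]/C` and dinitrogen `[N:5]#[N:4]`. To get there, C6-N4 breaks and C7-N5 breaks. On the carbon side, C6-C3 rises to a double bond, C9-C7 rises to a double bond, and C3-C9 drops to a single bond. The nitrogen pair leaves with a triple bond between its atoms.

What would one expect from these drawings alone? The forecaster reasoned that a nitrogen-nitrogen bond going from double to triple, along with a newly conjugated diene, should give a very large driving force. The transition state was therefore expected to be early. The forecaster thought that six electrons moving around a ring would do so through a single transition state, so that the path should run in one stage. The forecaster argued that the two carbon ends differ, since a methyl group should support electron deficiency or radical character on its carbon and should weaken the neighbouring bond to nitrogen. From this it was expected that C6-N4 would change before C7-N5. For the barrier, the forecaster reasoned that the gain in the departing fragment and the methyl group's help should make the loss of dinitrogen easier than a purely carbon-based ring opening of this kind.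

Now the path itself, from the ring toward the fragments. Two conventions come beforehand: the level is B3LYP-D3(BJ)/def2-SVP in the gas phase and the energies are given in electronic energy, unless something else is named; a barrier is counted from the minimum at the reactant end of the path. For the bonds, the bond orders are of Wiberg's kind, in the IAO basis and the charges are IAO charges.

The place to look is the pair of carbon-nitrogen bonds, one next to the methyl group and one at the methylene end. Near the reactant end, 2% into the stretch of the path in which the bonds change, the electronic energy at B3LYP-D3(BJ)/def2-SVP in the gas phase stands at 2.1 kcal/mol above the minimum at the reactant end of the path; C6-N4 is 1.60 Å long (bond order 0.86), C7-N5 is 1.56 Å long (0.90).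

Next, keep an eye on the same two bonds at the top of the energy profile. There, 27% into that stretch the energy stands at 8.4 kcal/mol; C6-N4 is 1.85 Å long (bond order 0.57), C7-N5 is 1.80 Å long (0.61). That point is the saddle point: the transition state lies at 27% of the stretch of the path in which the bonds change. On its position, the blind forecast that the transition state would be early holds: judged by how far the bond changes have come, the transition state is early.

Do the two ends of the ring let go one by one? Judged at the top, C6-N4 and C7-N5 are about equally far along at the transition state. Over the whole path, C6-N4 reaches half of its change at 34% of the stretch of the path in which the bonds change, and C7-N5 reaches half of its change at 35% of that stretch. Concerning the sequence, the blind forecast that C6-N4 would change before C7-N5 along the path does not hold: along the path C6-N4 and C7-N5 change together. The forecast that the path would run in one stage holds: the path runs in one stage.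

How high is the climb? The path's own top corresponds to an 8.4 kcal/mol barrier in electronic energy above the minimum at the reactant end of the path at B3LYP-D3(BJ)/def2-SVP in the gas phase. A single-point energy on the same geometries yields an 11.8 kcal/mol barrier in electronic energy above the minimum at the reactant end of the path at ωB97M-V/def2-TZVP//B3LYP-D3(BJ)/def2-SVP in the gas phase. As for the height, the blind forecast of 26.0 kcal/mol for the barrier in electronic energy above the minimum at the reactant end of the path at B3LYP-D3(BJ)/def2-SVP in the gas phase was 17.6 kcal/mol too high.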